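What can the drawing alone vouch for? Here is the step as drawn: `FC(F)C[C@:7]1([Cl:5])[N:2]=[N:1]1>>FC(F)C[C:7][Cl:5].[N:2]#[N:1]`. On the left, C7 carries a chlorine, Cl5, and a methylene group, and that methylene leads on to a difluoromethyl end. The reactant also holds a three-membered ring. That ring is made of C7, N1 and N2, and the two nitrogens are joined by a double bond. On the right, C7-N2 and C7-N1 are gone: both break in the same step, the nitrogens leave as `N#N`, and `FC(F)C[C:7][Cl:5]` remains, with C7 still holding Cl5 and the methylene group. The step drawn here, read from left to right, is a loss of dinitrogen from a diazirine to a carbene.

So how high is the saddle point between the ring and the two fragments? A sceptic asks something else before accepting any answer: high in which kind of energy, and measured from where? One saddle point can carry several honest numbers, and each is worthless until its terms are stated. Here, unless something else is named, an energy here is an electronic energy at ωB97M-V/def2-TZVP on geometries from B3LYP-D3(BJ)/def2-SVP in the gas phase, and a barrier is counted from the reactant at its lowest located minimum. On those terms the calculation arrives at a 35.6 kcal/mol barrier in electronic energy above the reactant at its lowest located minimum at ωB97M-V/def2-TZVP//B3LYP-D3(BJ)/def2-SVP in the gas phase.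

What becomes of that number once zero-point energy is included? The answer is a 33.2 kcal/mol barrier in electronic energy with zero-point energy above the reactant at its lowest located minimum at ωB97M-V/def2-TZVP//B3LYP-D3(BJ)/def2-SVP in the gas phase. Taken as a shift, going from electronic energy to electronic energy with zero-point energy at B3LYP-D3(BJ)/def2-SVP in the gas phase lowers the barrier, counted from the reactant at its lowest located minimum, by 2.4 kcal/mol. Is enthalpy a separate matter? Its figure stands at a 33.5 kcal/mol barrier in enthalpy above the reactant at its lowest located minimum at ωB97M-V/def2-TZVP//B3LYP-D3(BJ)/def2-SVP in the gas phase. And free energy, with every vibration treated as harmonic? That count gives a 33.1 kcal/mol barrier in free energy (harmonic, 1 atm) above the reactant at its lowest located minimum at ωB97M-V/def2-TZVP//B3LYP-D3(BJ)/def2-SVP in the gas phase.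

The softest vibrations deserve a second look. The treatment of low modes after Grimme gives each vibration an entropy between that of a harmonic oscillator and that of a free rotor, nearer the rotor the softer the vibration, while zero-point energy and enthalpy stay harmonic. With that treatment the count comes to a 33.0 kcal/mol barrier in free energy (low modes after Grimme, 1 atm) above the reactant at its lowest located minimum at ωB97M-V/def2-TZVP//B3LYP-D3(BJ)/def2-SVP in the gas phase.

What remains to be checked is the standard state. For the harmonic treatment, the other standard state gives a 33.1 kcal/mol barrier in free energy (harmonic, 1 M) above the reactant at its lowest located minimum at ωB97M-V/def2-TZVP//B3LYP-D3(BJ)/def2-SVP in the gas phase. For the low-mode treatment, it gives a 33.0 kcal/mol barrier in free energy (low modes after Grimme, 1 M) above the reactant at its lowest located minimum at ωB97M-V/def2-TZVP//B3LYP-D3(BJ)/def2-SVP in the gas phase. As a shift, going from electronic energy to free energy (low modes after Grimme, 1 M) at B3LYP-D3(BJ)/def2-SVP in the gas phase lowers the barrier, counted from the reactant at its lowest located minimum, by 2.6 kcal/mol.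

One question is still open: does the count have to start where it has started so far? The path itself begins at the minimum at its reactant end, and that zero carries a 34.5 kcal/mol barrier in electronic energy above the minimum at the reactant end of the path at ωB97M-V/def2-TZVP//B3LYP-D3(BJ)/def2-SVP in the gas phase.

And where does the step lead? The step has a 7.0 kcal/mol reaction energy in electronic energy between the minima at the two ends of the path at ωB97M-V/def2-TZVP//B3LYP-D3(BJ)/def2-SVP in the gas phase. It also has a 12.2 kcal/mol reaction energy in electronic energy between the minima at the two ends of the path at B3LYP-D3(BJ)/def2-SVP in the gas phase.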